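The azide `CS(=O)(=O)[N:8]=[N+:7]=[N-:2]` carries a methanesulfonyl group on N8, one end of its nitrogen chain. N7 stands in the middle of the chain with a formal positive charge, and N2, the other end, bears a formal negative charge and no substituent. The alkyne `COC(OC)[C:4]#[CH:6]` has a dimethoxymethyl group on C4, and its other triple-bonded carbon, C6, bears a hydrogen. The step joins the two molecules as `CS(=O)(=O)[N:8]=[N+:7]=[N-:2].COC(OC)[C:4]#[CH:6]>>COC(OC)[c:4]1[n:8](S(C)(=O)=O)[n:7][n:2][cH:6]1`. The step drawn here, read from left to right, is a 1,3-dipolar cycloaddition of an azide to an alkyne. Two bonds form, N8-C4 and N2-C6, and these close a five-membered ring of C4, N8, N7, N2 and C6. In the product the methanesulfonyl group stays on N8 and the dimethoxymethyl group on C4, so the two groups stand on neighbouring ring atoms, while C6 keeps its hydrogen.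

The saddle point and the minima on both sides were optimised at B3LYP-D3(BJ)/def2-SVP, in the gas phase; each other level is a single point on those same geometries. Three things are open. How high does the saddle point stand above the separated azide and alkyne? How much energy separates the product from them? And how far do these numbers differ from one level to another?

The setting, unless another is named: electronic energy, B3LYP-D3(BJ)/def2-SVP, the gas phase, with a barrier measured from the separated molecules. The climb to the saddle point comes out as a barrier of 8.1 kcal/mol above the separated molecules, in electronic energy at B3LYP-D3(BJ)/def2-SVP in the gas phase. For the overall step, the calculation has a -72.2 kcal/mol reaction energy between the separate, relaxed molecules of the two sides, in electronic energy at B3LYP-D3(BJ)/def2-SVP in the gas phase.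

Now the geometries stay fixed and the level changes. The next single point keeps the basis set of the optimisation and replaces the functional. The saddle point here shows a barrier of 13.0 kcal/mol above the separated molecules, in electronic energy at ωB97X-D/def2-SVP//B3LYP-D3(BJ)/def2-SVP in the gas phase. The overall step here comes to a -78.0 kcal/mol reaction energy between the separate, relaxed molecules of the two sides, in electronic energy at ωB97X-D/def2-SVP//B3LYP-D3(BJ)/def2-SVP in the gas phase. For the saddle point, in electronic energy in the gas phase, the change from B3LYP-D3(BJ)/def2-SVP to ωB97X-D/def2-SVP//B3LYP-D3(BJ)/def2-SVP raises the barrier, counted from the separated molecules, by 4.9 kcal/mol.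

The last single point differs from the optimisation in functional and basis set alike. On the same structures, the saddle point now shows a barrier of 19.8 kcal/mol above the separated molecules, in electronic energy at M06-2X/def2-TZVP//B3LYP-D3(BJ)/def2-SVP in the gas phase. The overall step then comes to a -64.6 kcal/mol reaction energy between the separate, relaxed molecules of the two sides, in electronic energy at M06-2X/def2-TZVP//B3LYP-D3(BJ)/def2-SVP in the gas phase. For the saddle point, in electronic energy in the gas phase, the change from B3LYP-D3(BJ)/def2-SVP to M06-2X/def2-TZVP//B3LYP-D3(BJ)/def2-SVP raises the barrier, counted from the separated molecules, by 11.7 kcal/mol.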